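`C[C:7](C(=[OH+])/[CH:5]=[CH:8]/Cl)=[CH2:2]`

The structures as drawn put a methyl group on C7 and a chlorine atom on C8: `C[C:7](C(=[OH+])/[CH:5]=[CH:8]/Cl)=[CH2:2]>>C[C+:7]1C(O)=[CH:5][C@H:8](Cl)[CH2:2]1`. As drawn, from left to right, this step is a Nazarov cyclisation.

The reactant is a cation, a ketone protonated at oxygen, with the positive charge drawn on that oxygen. The carbon bearing the oxygen carries two unsaturated arms. One arm begins at C7, which holds the methyl group and is double-bonded to C2, a methylene end with two hydrogens and no other substituent. The other arm begins at C5, which holds one hydrogen and is double-bonded to C8. C8 holds one hydrogen and the chlorine atom, and the C5-C8 double bond is drawn with the chlorine and the oxygen-bearing carbon on opposite sides. The two ends of this five-carbon chain are C2 and C8, so these are the atoms that can join. C2-C8 forms as the one new bond of the step. C2-C7 drops to a single bond, and C5-C8 drops to a single bond. Both of these remain in the carbon skeleton.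

The product, `C[C+:7]1[CH2:2][C@@H:8](Cl)[CH:5]=C1O`, has a new five-membered carbon ring made up of C2, C7, C5, C8 and the oxygen-bearing carbon. That carbon now carries a hydroxyl group and is double-bonded to C5. C8 bears the chlorine and one hydrogen, with its configuration drawn as a defined stereocentre, C2 is a ring methylene, and C7 bears the methyl group and the formal positive charge.

On geometries from B3LYP-D3(BJ)/def2-SVP throughout: electronic energies in the gas phase, with barriers from the reactant at its lowest located minimum. At B3LYP-D3(BJ)/def2-SVP this step's barrier is 18.6 kcal/mol, at B3LYP-D3(BJ)/def2-TZVP 18.4 kcal/mol: a move by -0.2 kcal/mol. For that change the class's median is -0.4 kcal/mol over 133 steps computed alike; eight of ten lie between -1.4 kcal/mol and +0.2 kcal/mol; this step lies inside that span. Between B3LYP-D3(BJ)/def2-SVP and B3LYP-D3(BJ)/def2-TZVP the class's median move is small, -0.4 kcal/mol: on a next step of this class computed alike it is the allowance that counts: 1.0 kcal/mol around the barrier at B3LYP-D3(BJ)/def2-SVP with the median added, as in eight of ten or more of these steps. For this step too the sum came within the allowance: 18.2 kcal/mol, 0.2 kcal/mol from its barrier at B3LYP-D3(BJ)/def2-TZVP; with nothing added the two barriers lie 0.2 kcal/mol apart; this step is itself among the 133 steps counted.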